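The bonds to be made and broken can be read off the reaction `FC(F)(F)c1ccc(/[CH:8]=[CH:2]/[O:9][CH2:1][CH:3]=[CH2:7])cc1>>FC(F)(F)c1ccc([C@H:8]([CH2:7][CH:3]=[CH2:1])[CH:2]=[O:9])cc1`: C8-C7 forms and O9-C1 breaks. In the same step C2-O9 rises to a double bond and C1-C3 rises to a double bond, while C8-C2 drops to a single bond and C3-C7 drops to a single bond. The trifluoromethyl group stays in its para position on the aryl ring carried by C8, outside the bonds that change. As drawn, from left to right, this step is a Claisen-type [3,3]-sigmatropic rearrangement of an allyl vinyl or allyl aryl ether, sulfide or amine.

At the saddle point the six reacting atoms form a ring with a boat shape. That saddle point and the minima on both sides were optimised at B3LYP-D3(BJ)/def2-SVP in the gas phase, and every other level in this discussion is a single point on those geometries. Two questions are open, and the discussion stays with this saddle point and these levels. What does going from the geometry's own level to each of the others do to the barrier? How high is the barrier at each level?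

What follows is electronic energy at B3LYP-D3(BJ)/def2-SVP in the gas phase, with each barrier counted from the reactant at its lowest located minimum, wherever nothing else is named.

A change of basis set comes first: from B3LYP-D3(BJ)/def2-SVP to B3LYP-D3(BJ)/6-31G(d)//B3LYP-D3(BJ)/def2-SVP the barrier, counted from the reactant at its lowest located minimum, falls by 2.0 kcal/mol; both barriers are in electronic energy in the gas phase. A change of functional on the same basis set comes next: from B3LYP-D3(BJ)/def2-SVP to PBE0-D3(BJ)/def2-SVP//B3LYP-D3(BJ)/def2-SVP the barrier, counted from the reactant at its lowest located minimum, rises by 3.7 kcal/mol; both barriers are in electronic energy in the gas phase. Two levels then differ in both functional and basis set. For the first of them, from B3LYP-D3(BJ)/def2-SVP to M06-2X/6-311+G(d,p)//B3LYP-D3(BJ)/def2-SVP the barrier, counted from the reactant at its lowest located minimum, rises by 6.5 kcal/mol; both barriers are in electronic energy in the gas phase. For the second, from B3LYP-D3(BJ)/def2-SVP to ωB97M-V/def2-TZVP//B3LYP-D3(BJ)/def2-SVP the barrier, counted from the reactant at its lowest located minimum, rises by 6.2 kcal/mol; both barriers are in electronic energy in the gas phase.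

The barriers themselves begin at the geometry's own level, with a 30.3 kcal/mol barrier in electronic energy above the reactant at its lowest located minimum at B3LYP-D3(BJ)/def2-SVP in the gas phase. The change of basis set brings a 28.3 kcal/mol barrier in electronic energy above the reactant at its lowest located minimum at B3LYP-D3(BJ)/6-31G(d)//B3LYP-D3(BJ)/def2-SVP in the gas phase. The change of functional brings a 34.0 kcal/mol barrier in electronic energy above the reactant at its lowest located minimum at PBE0-D3(BJ)/def2-SVP//B3LYP-D3(BJ)/def2-SVP in the gas phase. The two levels that differ in both give, in turn, a 36.8 kcal/mol barrier in electronic energy above the reactant at its lowest located minimum at M06-2X/6-311+G(d,p)//B3LYP-D3(BJ)/def2-SVP in the gas phase and a 36.5 kcal/mol barrier in electronic energy above the reactant at its lowest located minimum at ωB97M-V/def2-TZVP//B3LYP-D3(BJ)/def2-SVP in the gas phase.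

One further question concerns the two ends of the path: what energy separates the aldehyde product from the ether? The geometry's own level gives a reaction energy of -12.4 kcal/mol in electronic energy between the reactant and the product, each at its lowest located minimum at B3LYP-D3(BJ)/def2-SVP in the gas phase. With the change of basis set the calculation has a reaction energy of -13.5 kcal/mol in electronic energy between the reactant and the product, each at its lowest located minimum at B3LYP-D3(BJ)/6-31G(d)//B3LYP-D3(BJ)/def2-SVP in the gas phase. With the change of functional it has a reaction energy of -13.5 kcal/mol in electronic energy between the reactant and the product, each at its lowest located minimum at PBE0-D3(BJ)/def2-SVP//B3LYP-D3(BJ)/def2-SVP in the gas phase. The two remaining levels give, in turn, a reaction energy of -13.8 kcal/mol in electronic energy between the reactant and the product, each at its lowest located minimum at M06-2X/6-311+G(d,p)//B3LYP-D3(BJ)/def2-SVP in the gas phase and a reaction energy of -15.3 kcal/mol in electronic energy between the reactant and the product, each at its lowest located minimum at ωB97M-V/def2-TZVP//B3LYP-D3(BJ)/def2-SVP in the gas phase.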